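`FC(F)(F)[C:5]([CH:10]=[C:9]=[O:3])=[O:6].C1C[C:2](=[O:8])C1`

The carbon C5 carries a trifluoromethyl group and the carbonyl oxygen O6, and it is joined to C10, a carbon with one hydrogen. C10 belongs to the ketene unit, whose other carbon is C9, drawn with double bonds to both C10 and O3. All of this is one molecule, `FC(F)(F)[C:5]([CH:10]=[C:9]=[O:3])=[O:6]`. Its partner is cyclobutanone, `C1C[C:2](=[O:8])C1`, where the carbonyl carbon C2 holds O8 and two methylene groups of a four-membered ring. Drawn in full, the step is `FC(F)(F)[C:5]([CH:10]=[C:9]=[O:3])=[O:6].C1C[C:2](=[O:8])C1>>FC(F)(F)[C:5]1=[CH:10][C:9](=[O:3])[O:8][C:2]2(CCC2)[O:6]1`

The step drawn here, read from left to right, is a [4+2] cycloaddition of an alpha-oxoketene with a carbonyl compound to a 1,3-dioxin-4-one.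

Two bonds form, and both run between the partners. The chain of reacting atoms in the ketene partner is O6, C5, C10, C9, and each end of it takes one atom of the carbonyl group of cyclobutanone. At one end, O6-C2 forms. At the other end, C9-O8 is the other new bond. Within the chain, O6-C5 drops to a single bond, C5-C10 rises to a double bond and C10-C9 drops to a single bond. In cyclobutanone, C2-O8 drops to a single bond. No bond in either molecule is cut, and every atom of both partners ends up in the one product. The product holds a new six-membered ring with two ring oxygens. C2 now bears O6 and O8 in place of its carbonyl group and stays in its four-membered ring, so it is a spiro carbon. C5 keeps the trifluoromethyl group, C10 keeps its hydrogen, and C9 keeps O3 as a carbonyl oxygen.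

The geometries come from B3LYP-D3(BJ)/def2-SVP; the barriers, electronic energies in the gas phase, count from the complex of the two partners. Counted from the separated molecules this step's barrier at B3LYP/def2-SVP is 1.7 kcal/mol: the two first bind to a complex 4.9 kcal/mol below them, and it is from that complex that the climb to the saddle point starts; so the barriers here count from it. The depth of the complex is no sharp number here: in a double-zeta basis close partners borrow each other's basis functions, and that lowers both the complex and the transition state by a few kcal/mol against the separated molecules. From B3LYP/def2-SVP to B3LYP-D3(BJ)/def2-SVP this step's barrier goes from 6.6 kcal/mol to 5.4 kcal/mol: by -1.2 kcal/mol. Its class, 248 steps computed alike, has a median of -0.7 kcal/mol for that change, with eight of ten from -1.7 kcal/mol to +1.4 kcal/mol: this step lies inside that span. For a next step of this class computed alike: add the class's median to the barrier at B3LYP/def2-SVP and allow for 2.1 kcal/mol: in eight of ten or more of these steps the sum lay that near the barrier at B3LYP-D3(BJ)/def2-SVP. On this step itself 6.6 kcal/mol with the median added gives 5.9 kcal/mol, 0.5 kcal/mol from the 5.4 kcal/mol at B3LYP-D3(BJ)/def2-SVP: within that allowance; without the median added the miss is 1.2 kcal/mol; this step is itself among the 248 steps counted.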